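`[C@H]1(C[N:5](CCC2(C)CCCC2)CC[C@H]1n1c(n(c2ccccc12)CC)=O)CO.C[CH2:9][Br:6]`

The bonds to make and to break are N5-C9 and C9-Br6 in `[C@H]1(C[N:5](CCC2(C)CCCC2)CC[C@H]1n1c(n(c2ccccc12)CC)=O)CO.C[CH2:9][Br:6]>>CCn1c(=O)n([C@@H]2CC[N@@+:5](CCC3(C)CCCC3)([CH2:9]C)C[C@H]2CO)c2ccccc21.[Br-:6]`. N5-C9 forms, and C9-Br6 breaks. The change drawn is a substitution of halide by a tertiary amine. In the substrate N5 carries three carbon groups: two ring carbons and the side chain. In the product it bears a fourth, the ethyl group joined through C9, along with a formal positive charge, and Br6 stands alone as bromide. Both reactants are neutral, so the product side is a pair of ions. As someone who has to plan around a step like this, I have three plain questions. How large is the barrier? What becomes of that figure when the kind of energy is swapped? And what becomes of it when the count begins somewhere else?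

A word on the bookkeeping: the measure is gas-phase electronic energy, from the separate molecules, except where stated. The neural network potential OrbMol v2 produced energies and geometries.

The saddle point for attack of N5 on C9 carries a 22.2 kcal/mol barrier in electronic energy above the separated molecules. Now for the second question. The treatment of low modes after Grimme gives each vibration an entropy between that of a harmonic oscillator and that of a free rotor, closer to the rotor the softer the vibration, while zero-point energy and enthalpy stay harmonic. With that treatment, the same saddle point shows a 37.4 kcal/mol barrier in free energy (1 atm, 298 K, Grimme's treatment of low modes) above the isolated molecules. Put as a shift, in free energy, the barrier counted from the separate molecules is 15.2 kcal/mol above its value in electronic energy. The path was followed from one initial conformer.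

And if the count begins at the pair that substrate and bromoethane form? The calculation then gives a 29.1 kcal/mol barrier in electronic energy above the complex of both partners. Set side by side, from the partners' complex the electronic barrier is 6.9 kcal/mol higher than from the isolated molecules. For free energy, the same saddle point comes out at a 31.0 kcal/mol barrier in free energy above the partners' complex. The potential aims to copy ωB97M-V in def2-TZVPD.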